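The forecaster thought first of the bridgehead. In `NC(=O)[C:6]12N[N:8]1[C:2](N)=[CH:5]2`, C6 belongs to a three-membered ring and to a four-membered ring at once. Both rings also contain N8. C6-N8 is therefore the bond that the two small rings share, and it breaks on the way to the five-membered ring of `NC(=O)[c:6]1[nH][n:8][c:2](N)[cH:5]1`. The carboxamide group stands on C6 and an amino group on C2.

What did the forecaster make of that shared bond? The forecaster reasoned that the angles at C6 and N8 are squeezed below what either atom would want. It reasoned also that the lone pairs on the two neighbouring nitrogen atoms should push against the electron pair of the bond. A bond weakened in both ways should give way at small cost. The forecaster argued further that the release of energy on opening to the flat five-membered ring should be very large. With such a driving force the transition state was expected to come early. The forecaster concluded that the breaking bond would need only a short stretch beyond its starting length and that the barrier should be small for a bond cleavage.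

What has to be known before any of this can be weighed? The starting length of the bond comes before all else. The optimised structures show C6-N8 at 1.48 Å at the reactant end of the path and C6-N8 at 1.88 Å at the transition state. On the stretched distance, the forecast of 1.85 Å for C6-N8 was 0.03 Å too short, which counts as a hit. Is that saddle point a proper one? Its vibrational analysis has a single imaginary frequency of 864i cm-1.

A length alone does not tell how much bonding is left. A word on definitions is needed: the bond orders are of Wiberg's kind, in the IAO basis and the charges are IAO charges, at B3LYP-D3(BJ)/def2-SVP. The calculation finds C6-N8 with a bond order of 0.47 at the transition state. The bonds of the ring that only change their order stand there as C6-C5 with a bond order of 1.07, C2-C5 with a bond order of 1.40 and C2-N8 with a bond order of 1.15. Does the change come in separate phases? In the calculation, along the path the bonds change in one stage. How far along is the cleavage at the top? By the bond orders, C6-N8 has covered 58% of the way to its product bond order at the transition state. As to the place of the saddle point on the path, the blind forecast that the transition state would be early does not hold: the saddle point is central.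

Where does the charge go while the bond opens? The carbon end has C6 with a charge of 0.17 e at the reactant end of the path and C6 with a charge of 0.26 e at the transition state. The nitrogen end has N8 with a charge of -0.25 e at the reactant end of the path and N8 with a charge of -0.38 e at the transition state.

Only the energies remain, and they need a convention: energies are given in electronic energy at ωB97M-V/def2-TZVP//B3LYP-D3(BJ)/def2-SVP in the gas phase, unless something else is named, and a barrier is counted from the minimum at the reactant end of the path. How much energy does the opening set free? Computed for the whole step is a -75.9 kcal/mol reaction energy in electronic energy between the minima at the two ends of the path at ωB97M-V/def2-TZVP//B3LYP-D3(BJ)/def2-SVP in the gas phase. How high is the top, and does the answer depend on the functional? With the same geometries throughout, the barrier in electronic energy above the minimum at the reactant end of the path in the gas phase, always with the saddle point and the minima on both sides as optimised at B3LYP-D3(BJ)/def2-SVP, comes to 19.6 kcal/mol at B3LYP-D3(BJ)/def2-SVP, 24.8 kcal/mol at M06-2X/def2-TZVP and 22.7 kcal/mol at ωB97M-V/def2-TZVP. The blind forecast of 8.0 kcal/mol for the barrier in electronic energy above the minimum at the reactant end of the path at ωB97M-V/def2-TZVP//B3LYP-D3(BJ)/def2-SVP in the gas phase was 14.7 kcal/mol too low.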